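Let us start on the board with `COC(=O)C[C@@H](C)[CH:3]=[O+:2][BH3-:8]>>COC(=O)C[C@@H](C)[CH2:3][O:2][BH2:8]`. C3 carries one hydrogen of its own and stands next to a stereogenic carbon. That carbon bears a methyl group and a methylene that leads on to the ester group. O2 sits between C3 and B8, and B8 carries H8 and two further hydrogens. As drawn, O2 has the formal positive charge and B8 the formal negative one. On the right both charges are gone. Reading across, H8-C3 forms, B8-H8 breaks and C3-O2 drops to a single bond.

The step drawn here, read from left to right, is a hydride shift from boron to carbon in the Lewis adduct of a borane and a carbonyl compound.

What should we make of this from the drawing alone? The forecaster reasoned that a negatively charged borane would be an excellent hydride source. The forecaster reasoned that C3 should be strongly electrophilic in the complex. Bending the boron-hydrogen bond toward carbon would cost some energy, though the polarization of the complex should make the transfer easy. For the overall change, the forecaster reasoned that the product would trade a weak dative oxygen-boron bond and a carbon-oxygen pi bond for a strong covalent boron-oxygen bond and a new carbon-hydrogen bond. The forecaster assumed that lone pair donation from oxygen would stabilize the empty orbital on boron. The forecaster judged the trade to be strongly exothermic.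

Time for numbers, and our terms come with them: unless something else is named, an energy here is an electronic energy at ωB97M-V/def2-TZVP on geometries from B3LYP-D3(BJ)/def2-SVP in the gas phase, and a barrier is counted from the reactant at its lowest located minimum. The calculation gives a 14.7 kcal/mol barrier in electronic energy above the reactant at its lowest located minimum at ωB97M-V/def2-TZVP//B3LYP-D3(BJ)/def2-SVP in the gas phase. Where the climb is concerned, the blind forecast of 13.0 kcal/mol for the barrier in electronic energy above the reactant at its lowest located minimum at ωB97M-V/def2-TZVP//B3LYP-D3(BJ)/def2-SVP in the gas phase was 1.7 kcal/mol too low, which counts as a hit.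

Where else can the count begin? The minimum at the reactant end of the path is a starting point of its own, and it yields a 15.0 kcal/mol barrier in electronic energy above the minimum at the reactant end of the path at ωB97M-V/def2-TZVP//B3LYP-D3(BJ)/def2-SVP in the gas phase.

Now we keep the structures and change the method: keeping the structures of the saddle point and of the minima on both sides as B3LYP-D3(BJ)/def2-SVP gave them, the barrier in electronic energy above the reactant at its lowest located minimum in the gas phase is 16.7 kcal/mol at B3LYP-D3(BJ)/def2-SVP, 15.8 kcal/mol at B3LYP-D3(BJ)/6-31G(d), 14.4 kcal/mol at M06-2X/def2-TZVP, 15.1 kcal/mol at ωB97X-D/6-311+G(d,p) and 14.7 kcal/mol at ωB97M-V/def2-TZVP. We take these changes one at a time. In electronic energy in the gas phase, the change from B3LYP-D3(BJ)/def2-SVP to B3LYP-D3(BJ)/6-31G(d)//B3LYP-D3(BJ)/def2-SVP moves the barrier, counted from the reactant at its lowest located minimum, by 0.9 kcal/mol, which counts as about the same. Next on our list, in electronic energy in the gas phase, the change from B3LYP-D3(BJ)/def2-SVP to M06-2X/def2-TZVP//B3LYP-D3(BJ)/def2-SVP lowers the barrier, counted from the reactant at its lowest located minimum, by 2.3 kcal/mol. We close this round with one more: in electronic energy in the gas phase, the change from B3LYP-D3(BJ)/def2-SVP to ωB97X-D/6-311+G(d,p)//B3LYP-D3(BJ)/def2-SVP lowers the barrier, counted from the reactant at its lowest located minimum, by 1.6 kcal/mol.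

Where does the step lead? We find a -37.0 kcal/mol reaction energy in electronic energy between the minima at the two ends of the path at ωB97M-V/def2-TZVP//B3LYP-D3(BJ)/def2-SVP in the gas phase. We also have a -36.8 kcal/mol reaction energy in electronic energy between the minima at the two ends of the path at B3LYP-D3(BJ)/def2-SVP in the gas phase. The step shows a -37.9 kcal/mol reaction energy in electronic energy between the separate, relaxed molecules of the two sides at ωB97M-V/def2-TZVP//B3LYP-D3(BJ)/def2-SVP in the gas phase. The blind forecast of -36.0 kcal/mol for the reaction energy in electronic energy between the separate, relaxed molecules of the two sides at ωB97M-V/def2-TZVP//B3LYP-D3(BJ)/def2-SVP in the gas phase was 1.9 kcal/mol too high, which counts as a hit.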